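Student: What happens when the sulfur of this sulfide meets the bromide, and how high is the climb?

Tutor: Let us read the drawing patiently, since everything starts there. In `CC(=O)OCC[S:3]C`, S3 carries a methyl group and a two-carbon chain whose far end is bound to the single-bonded oxygen of an ester group. In `C[CH:6](C)[Br:4]`, C6 carries two methyl groups, one hydrogen and Br4. The whole step is drawn as `CC(=O)OCC[S:3]C.C[CH:6](C)[Br:4]>>CC(=O)OCC[S@+:3](C)[CH:6](C)C.[Br-:4]`. On the left side of the arrow S3 has no bond to C6, and C6 still holds Br4. Two bonds change: S3-C6 forms and C6-Br4 breaks. On the right side S3 bears three carbon groups and a positive charge, and Br4 stands alone as bromide.

The step drawn here, read from left to right, is a bimolecular alkylation of a sulfide by an alkyl halide to a sulfonium salt.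

From these structures one would expect S3 to attack C6 from the side opposite Br4. The forecaster reasoned that the two bonds would change together through a single transition state. It expected one continuous stage with no intermediate. The forecaster pictured that transition state near the middle of the path. The forecaster judged bromide a good leaving group and the sulfur a moderately good nucleophile; it expected the two methyl groups on C6 to raise the barrier.

Those are the expectations. Now we walk along the path with the calculation in hand.

What follows is electronic energy at B3LYP-D3(BJ)/ma-def2-SVP (with p functions on hydrogen) in a conductor-like polarizable continuum model of acetonitrile wherever nothing else is named, with each barrier counted from the complex of the two partners; the geometries were optimised in that medium too. Charges are IAO charges and bond orders are Wiberg bond orders in the IAO basis.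

Watch S3-C6 and C6-Br4 on the way up: at 24% of the stretch of the path in which the bonds change the electronic energy at B3LYP-D3(BJ)/ma-def2-SVP (with p functions on hydrogen) in a conductor-like polarizable continuum model of acetonitrile is 12.2 kcal/mol above the complex of the two partners, with S3-C6 at 2.95 Å (bond order 0.08), C6-Br4 at 2.44 Å (0.64).

Where does the transition state lie? The transition state lies at 48% of the stretch of the path in which the bonds change. At the transition state, C6-Br4 is further along than S3-C6. The blind forecast that the transition state would be central holds: judged by how far the bond changes have come at the transition state, 46% on average (under 40% early, over 60% late), the transition state is central; the per cent of the stretch says where it lies on the way, which is another measure.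

How high is the barrier? The calculation gives a barrier in electronic energy above the complex of the two partners at ωB97M-V/def2-TZVP//B3LYP-D3(BJ)/ma-def2-SVP (with p functions on hydrogen) in a conductor-like polarizable continuum model of acetonitrile that comes to 22.1 kcal/mol. Beside that value stands a barrier in electronic energy above the complex of the two partners at B3LYP-D3(BJ)/ma-def2-SVP (with p functions on hydrogen) in a conductor-like polarizable continuum model of acetonitrile that comes to 15.7 kcal/mol. The blind forecast of 24.0 kcal/mol for the barrier in electronic energy above the complex of the two partners at B3LYP-D3(BJ)/ma-def2-SVP (with p functions on hydrogen) in a conductor-like polarizable continuum model of acetonitrile lies 8.3 kcal/mol over the calculated value.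

Bond by bond, C6-Br4 reaches half of its change at 39% of the stretch of the path in which the bonds change, and S3-C6 reaches half of its change at 62% of that stretch. As for the sequence of the two bonds, the blind forecast that the two bonds would change together along the path is one that the numbers lean against: they put C6-Br4 ahead of S3-C6, though not by enough on every measure for a firm call. The forecast that the path would run in one stage holds: the path runs in one stage.

Now look again at C6-Br4 and S3-C6 just past the saddle point: at 49% of the stretch of the path in which the bonds change the electronic energy at B3LYP-D3(BJ)/ma-def2-SVP (with p functions on hydrogen) in a conductor-like polarizable continuum model of acetonitrile is 15.8 kcal/mol above the complex of the two partners, with S3-C6 at 2.66 Å (bond order 0.29), C6-Br4 at 2.72 Å (0.33).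

At 49% of that stretch the path is not yet at its end: the energy there lies 24.5 kcal/mol above the minimum at the product end of the path. Over the whole path there is a reaction energy in electronic energy between the minima at the two ends of the path at B3LYP-D3(BJ)/ma-def2-SVP (with p functions on hydrogen) in a conductor-like polarizable continuum model of acetonitrile that comes to -8.7 kcal/mol.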